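How close does the methyl radical stand to the ring carbon at the saddle point? Here is the step as we draw it on the board: `c1cc2c(cc1)[C@H](CC(NS(=O)(=O)[c:4]1scc[cH:8]1)=O)N(c1ccccc1)C(N1CCCCC1)=N2.[CH3:7]>>c1ccc(N2C(=Nc3c(cccc3)[C@@H]2CC(NS([C:4]2SC=C[C@@H:8]2[CH3:7])(=O)=O)=O)N2CCCCC2)cc1`. The change drawn is an attack of a small carbon radical on a ring carbon of a five-membered aromatic ring.

Let us read the drawing together. The methyl radical brings C7, and the substrate offers C8, a ring carbon bearing a hydrogen. Its ring neighbour is C4, which carries the sulfonyl group and is bonded to the ring sulfur. Between the two drawings, C8-C7 forms and C4-C8 becomes a single bond. In the product, C8 holds both its hydrogen and the methyl group, and C4 is drawn as the radical carbon.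

That leaves us with some questions. How long is the forming bond at the saddle point? What has happened to the ring bond there? How large is the barrier, and on which side of zero does the step finish?

We mark the limits on the board, beginning with the ring bond: C4-C8 at 1.37 Å at the path's start, and C4-C8 at 1.50 Å at the product end. For the new bond we note a C8-C7 distance of 1.54 Å at the end of the path. Now we come to our opening question. The optimised structure has C8-C7 measuring 2.22 Å at the transition state, along with a C4-C8 distance of 1.39 Å in the transition state.

We turn to the energies, and we fix their meaning: gas-phase free energy (Grimme's treatment of low modes, at 298 K and 1 atm) is meant, measured from the isolated molecules. OrbMol v2 (a neural network potential) yielded energies and geometries. The substrate and the methyl radical face a barrier of 17.2 kcal/mol. For the step as a whole, we write down a reaction energy that comes to -8.8 kcal/mol between the separate, relaxed molecules of both sides. The path began from one starting conformer. The potential stands in for ωB97M-V with def2-TZVPD. A shift fitted to DFT on like steps raised the energy of the separated reactants by four tenths of a kcal/mol.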